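I have two bonds to make in `O=[C:1]=[C:7](F)F.CC[C:5]#[C:9]C1CCC1>>CC[C:5]1=[C:9](C2CCC2)[C:1](=O)[C:7]1(F)F`: C7-C5 and C1-C9. I check the rest of the drawing. C7-C1 drops to a single bond. C9-C5 goes from a triple bond to a double bond. C5, C9, C1 and C7 end up in one ring, the ring of `CCC1=C(C2CCC2)C(=O)C1(F)F`.

Now the one change. The molecule `O=[C:1]=[C:7](F)F` is the same in both reactions. The ethyl group on C5 stays too. The group on C9 differs. The cyclobutyl member starts from `CC[C:5]#[C:9]C1CCC1`. The acetoxy member starts from `CC[C:5]#[C:9]OC(C)=O`, and its product is `CC[C:5]1=[C:9](OC(C)=O)[C:1](=O)[C:7]1(F)F`. In the cyclobutyl member C9 is bonded to a ring carbon. In the acetoxy member C9 is bonded to an oxygen. C9 is a reacting atom, and it takes the new bond to C1. The group sits directly on an atom that gains a bond, and C5, the other end of the triple bond, is its neighbour.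

I write down what is open. What does this swap do to the barrier? Does it show up at C1-C9, on the atom that carries the group? Does it reach C7-C5, one atom further off? What happens to the charges on the reacting carbons? Where does each path end?

I fix my terms for the energy. The setting, unless another is named: electronic energy, ωB97M-V/def2-TZVP//B3LYP-D3(BJ)/def2-SVP, the gas phase, with a barrier measured from the complex of the two partners. The barrier comes next. The calculation says that from the cyclobutyl member to the acetoxy member the barrier in electronic energy above the complex of the two partners at ωB97M-V/def2-TZVP//B3LYP-D3(BJ)/def2-SVP in the gas phase goes up by 3.1 kcal/mol, from 5.6 kcal/mol to 8.7 kcal/mol.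

I fix my terms for the structures too. Charges are IAO charges and bond orders are Wiberg bond orders in the IAO basis, at B3LYP-D3(BJ)/def2-SVP.

Now each transition state, one bond at a time. I start with C1-C9, the bond at the carbon with the group. How long is it in each member? In the calculation, C1-C9 at the transition state of the cyclobutyl member, 1.91 Å, is shorter than that bond at the transition state of the acetoxy member, 2.03 Å. I commit to that and move to C7-C5. How long is that one? Here C7-C5 at the transition state of the acetoxy member, 2.85 Å, is longer than that bond at the transition state of the cyclobutyl member, 2.74 Å.

Which of the two new bonds has come further inside each member? I take the cyclobutyl member, then the acetoxy member. In the optimised geometry, C1-C9 is further along than C7-C5 at the transition state of the cyclobutyl member. Likewise, at the transition state of the acetoxy member, C1-C9 is further along than C7-C5. Where does the saddle point sit on the path? The transition state is early in both members.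

Charges come next. I start at C9, the atom with the group. Here the charge on C9 at the transition state of the acetoxy member, 0.14 e, is more positive than that at the transition state of the cyclobutyl member, -0.01 e. Its neighbour C5 is the next atom. There the charge on C5 at the transition state of the acetoxy member, 0.01 e, is more negative than that at the transition state of the cyclobutyl member, 0.05 e. I turn to C7 and C1. The two members are about the same in the charge on C7 and the charge on C1, all at the transition state.

That leaves the end of the path. In the calculation, the reaction energy in electronic energy between the minima at the two ends of the path at ωB97M-V/def2-TZVP//B3LYP-D3(BJ)/def2-SVP in the gas phase for the cyclobutyl member, -70.9 kcal/mol, is higher than that for the acetoxy member, -81.6 kcal/mol.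

Does the C7-C5 distance at the transition state go along with the barrier here?

In this pair the lower barrier in electronic energy above the complex of the two partners at ωB97M-V/def2-TZVP//B3LYP-D3(BJ)/def2-SVP in the gas phase goes with the shorter C7-C5 distance at the transition state.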